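On seeing `C[C:7](=[O:1])[CH:5]=[C:3]=[O:2].Clc1ccc([C:6]#[CH:10])cc1>>C[c:7]1[o:1][c:6](-c2ccc(Cl)cc2)[cH:10][c:3](=[O:2])[cH:5]1`, the forecaster thought of one ring closing through both new bonds. As drawn, from left to right, this step is a [4+2] cycloaddition of an alpha-oxoketene with an alkyne to a 4H-pyran-4-one. Partner A is `C[C:7](=[O:1])[CH:5]=[C:3]=[O:2]`, which bears O1, O2, C3, C5 and C7, and partner B is `[CH:10]#[C:6]c1ccc(Cl)cc1`, which bears C6 and C10.

Which atoms are involved? O1 is the acetyl oxygen on C7, C5 links C7 to C3, and C3 carries O2. C6 carries the chlorophenyl group, and C10 is the terminal alkyne carbon. Two bonds must form, O1-C6 and C3-C10, and the new ring holds O1, C7, C5, C3, C10 and C6.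

Will those two bonds close evenly? The forecaster reasoned that they would close unevenly. It reasoned that C3 would be strongly electrophilic because two carbonyl-type oxygens flanked it, a mistaken premise, since O2 is the only oxygen on C3. It also reasoned that C10 would be the more nucleophilic end of the alkyne because the aryl group could stabilise positive character building on C6. The forecaster judged that O1 would be a weak nucleophile and that O1-C6 would begin to close only once the carbon-carbon interaction was well developed. It expected C3-C10 to be much the shorter of the two forming bonds at the saddle point. The forecaster expected that saddle point to lie early because the second bond would hardly have formed and the ring would still be far from its final geometry.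

How high should the barrier be? The forecaster reasoned that an alkyne would be a poor partner because its triple bond would have to bend. It thought partner A very reactive and expected charge transfer into C3 to help. The forecaster reasoned that the remote chloro substituent would dampen the alkyne only slightly. It judged that these effects would balance in one figure for the barrier.

How long is the carbon-carbon contact at the saddle point? The optimised structure, with a single imaginary frequency of 234i cm-1, has C3-C10 measuring 1.82 Å at the transition state. The forecast of 2.12 Å for C3-C10 was 0.30 Å too long. Then comes C3-C10 measuring 1.47 Å at the product end of the path.

And the contact to oxygen? Here the calculation has O1-C6 measuring 2.85 Å at the transition state. The forecast of 2.65 Å for O1-C6 was 0.20 Å too short. Next comes O1-C6 measuring 1.36 Å at the product end of the path.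

How far have the bonds come by that point? The charges are IAO charges and the bond orders are of Wiberg's kind, in the IAO basis, at B3LYP-D3(BJ)/def2-SVP. The two forming bonds show a C3-C10 bond order of 0.50 at the transition state and an O1-C6 bond order of 0.01. Inside partner A, the saddle point carries a C7-C5 bond order of 1.17, an O1-C7 bond order of 1.69 and a C5-C3 bond order of 1.44. The triple bond of partner B appears as a C6-C10 bond order of 2.34. C3-C10 has made 46% of its change in bond order, and O1-C6 has made 1% of its change in bond order. The two forming bonds have made 24% of their change in bond order on average. The blind forecast that the transition state would be early holds: the saddle point is early.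

Which motion carries the structure across the saddle point? Of the stretching of the two forming bonds in the imaginary mode, C3-C10 makes up 100%, and of the stretching of the two forming bonds in the imaginary mode, O1-C6 makes up 0%.

Which pair of frontier orbitals lies closer in energy? The gap from the HOMO of partner B to the LUMO of partner A at B3LYP-D3(BJ)/def2-SVP, 4.9 eV, is smaller than the gap from the HOMO of partner A to the LUMO of partner B at B3LYP-D3(BJ)/def2-SVP, 5.7 eV.

What does it cost to reach the saddle point? What follows is electronic energy at ωB97M-V/def2-TZVP on geometries from B3LYP-D3(BJ)/def2-SVP in the gas phase wherever nothing else is named, with each barrier counted from the separated molecules. Split between the partners, the 25.6 kcal/mol of electronic energy to distort partner A, the 6.9 kcal/mol of electronic energy to distort partner B and the electronic interaction energy of -22.0 kcal/mol between them add up to the barrier of 10.5 kcal/mol in electronic energy above the separated molecules at B3LYP-D3(BJ)/def2-SVP in the gas phase.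

Does a continuum medium move that barrier? Going from the gas phase to the SMD (solvation model based on density) continuum model of acetonitrile at B3LYP-D3(BJ)/def2-SVP, in electronic energy, moves the barrier, counted from the separated molecules, by 0.1 kcal/mol, which counts as about the same.

How much separates the two sides of the reaction? Between reactants and product stands a reaction energy of -57.3 kcal/mol in electronic energy between the separate, relaxed molecules of the two sides at ωB97M-V/def2-TZVP//B3LYP-D3(BJ)/def2-SVP in the gas phase.

That leaves the height of the barrier across the methods. The barrier in electronic energy above the separated molecules in the gas phase, always with the saddle point and the minima on both sides as optimised at B3LYP-D3(BJ)/def2-SVP, comes to 10.5 kcal/mol at B3LYP-D3(BJ)/def2-SVP, 8.7 kcal/mol at B3LYP-D3(BJ)/6-31G(d), 19.9 kcal/mol at M06-2X/def2-TZVP, 9.7 kcal/mol at PBE0-D3(BJ)/def2-SVP and 19.7 kcal/mol at ωB97M-V/def2-TZVP. The blind forecast of 19.0 kcal/mol for the barrier in electronic energy above the separated molecules at ωB97M-V/def2-TZVP//B3LYP-D3(BJ)/def2-SVP in the gas phase was 0.7 kcal/mol too low, which counts as a hit.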